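Start with what hangs where in `C/[N:2]=[CH:8]/[C:5](OC(F)(F)F)=[N+:3]=[N-:7]>>C[n:2]1[cH:8][c:5](OC(F)(F)F)[n:3][n:7]1`: N2 carries a methyl group, C8 a hydrogen, and C5 a trifluoromethoxy group, whose oxygen links C5 to the carbon bearing three fluorines. As drawn, from left to right, this step is a ring closure of an alpha-diazoimine to a 1,2,3-triazole.

Left side, `C/[N:2]=[CH:8]/[C:5](=[N+:3]=[N-:7])OC(F)(F)F`: an open chain. N2 is doubly bonded to C8, C8 is singly bonded to C5, C5 is doubly bonded to N3, and N3 is doubly bonded to the terminal N7. The formal charges on this side are plus on N3 and minus on N7. Right side, `C[n:2]1[cH:8][c:5](OC(F)(F)F)[n:3][n:7]1`: a neutral five-membered ring of three nitrogens and two carbons, with no formal charges anywhere. New on the product side: N2-N7, the bond that closes the ring. As drawn, no link between two atoms is gone; the old links only redistribute their multiplicity. C8-C5 rises to a double bond, and N2-C8 and C5-N3 each drop to a single bond. N7 ends up between two nitrogen neighbours, N2 and N3, and carries no substituent. N2 now has three neighbours: the methyl carbon, C8 and N7.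

Electronic energies in the gas phase are used throughout; each reaction energy is taken between the reactant and the product, each at its lowest located minimum; the geometries come from B3LYP-D3(BJ)/def2-SVP and stay the same at both levels. This step's reaction energy reads -31.2 kcal/mol at M06-2X/def2-TZVP and -32.9 kcal/mol at ωB97M-V/def2-TZVP: the reaction energy shifts by -1.7 kcal/mol. In this class, with 92 steps counted, the median shift is -2.4 kcal/mol and eight of ten fall between -2.9 kcal/mol and -1.8 kcal/mol; this step is among those counted and lies over that span. On a further step of the class, take 2.4 kcal/mol off its reaction energy at M06-2X/def2-TZVP to estimate the one at ωB97M-V/def2-TZVP; 0.6 kcal/mol is the margin (how far that span reaches from its median); the margin is on the shift between the two levels alone, not on how accurate either level is. For this step the rule yields -31.2 kcal/mol less 2.4 kcal/mol, that is -33.6 kcal/mol; the calculation at ωB97M-V/def2-TZVP has -32.9 kcal/mol, 0.7 kcal/mol away, outside the margin.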